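`N[CH:9]=[O:2].N/[CH:3]=[CH:5]\N`

Which bonds have to be made and which broken among the labelled atoms C9, O2, C3 and C5 in `N[CH:9]=[O:2].N/[CH:3]=[CH:5]\N>>N[CH:9]1[O:2][CH:3](N)[CH:5]1N`? This step is classed by the bonds that change in it: a carbon-carbon bond forms, a carbon-oxygen bond forms, a carbon-carbon double bond becomes a single bond and a carbon-oxygen double bond becomes a single bond; the other members are steps that start from two molecules, taken from a public data set and computed anew, that share this pattern. The class takes in which changing bonds share an atom and leaves out all else in a structure; in size the members go up to 10 non-hydrogen atoms.

What are the two molecules? The first is formamide: carbon C9 carries an amino group and a hydrogen and is doubly bonded to O2. The second is an alkene whose carbons C3 and C5 are doubly bonded; each carries one amino group and one hydrogen, and the two amino groups stand cis as drawn.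

Which bonds change between them? C9-C5 forms, joining the carbon of formamide to one alkene carbon. O2-C3 forms, joining the oxygen to the other alkene carbon. C9-O2 drops to a single bond, and C5-C3 drops to a single bond; neither breaks.

What is new in the product? It is an oxetane, a ring of four atoms made up of three carbons and one oxygen. O2 now bears C9 and C3 through single bonds. C9 bears O2, C5, an amino group and a hydrogen; C3 bears O2, C5, an amino group and a hydrogen; C5 bears C9, C3, an amino group and a hydrogen.

Barriers from the separated molecules, in electronic energy, in the gas phase, on geometries optimised at B3LYP-D3(BJ)/def2-SVP. At B3LYP-D3(BJ)/def2-SVP this step's barrier is 40.1 kcal/mol, at ωB97M-V/def2-TZVP 41.0 kcal/mol: a move by +0.9 kcal/mol. In its class, 193 steps computed alike, the same change comes to +1.0 kcal/mol in the median and to between -0.5 kcal/mol and +3.1 kcal/mol in eight of ten: this step lies inside that span. The class moves by +1.0 kcal/mol in the median, by less than its allowance; on a single step the median may help or not; for a next step of this class computed alike, add the class's median to its barrier at B3LYP-D3(BJ)/def2-SVP and allow 2.1 kcal/mol either way for the barrier at ωB97M-V/def2-TZVP: eight of ten or more of the counted steps lay inside. With nothing added this step's barriers at B3LYP-D3(BJ)/def2-SVP and at ωB97M-V/def2-TZVP lie 0.9 kcal/mol apart; the sum with the median, 41.1 kcal/mol, is 0.1 kcal/mol off, within the allowance. The 193 steps counted include this step.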